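How high is the barrier of the single step on the board today? Here it is, with the reacting atoms labelled: `o1c(ccc1)-c1nn2c(N(CC)[C:4]([O:1][C:2](C)([CH3:7])C)=[O:6])ncc(c2n1)C(O)=O>>c1cc(oc1)-c1nn2c(n1)c(cnc2N(CC)[C:4]([OH:6])=[O:1])C(O)=O.[C:2](C)(=[CH2:7])C`

As drawn, the step is a loss of isobutene from a tert-butyl carbamate.

Read the left side. C4 is joined to O6 by a double bond and to O1 by a single bond, and it sits on a nitrogen that also carries an ethyl group and a fused ring system. O1 is joined to C2. C2 bears two methyl groups besides C7, a third methyl carbon, and C7 holds H7.

Now the right side. What has to change? O6-H7 forms, while O1-C2 and C7-H7 break. C4-O6 drops to a single bond, C4-O1 turns into a double bond, and C2-C7 rises to a double bond. You can read all of that from the drawing alone. What you cannot read from it is the saddle point. Is H7 nearer C7 or O6 there? How long is O1-C2 there?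

Take the two breaking bonds in the reactant. The calculation shows O1-C2 at 1.47 Å at the reactant end of the path and C7-H7 measuring 1.09 Å at the path's reactant end. And at the saddle point? The computed structure shows an O6-H7 separation of 1.41 Å and O1-C2 at 2.26 Å and C7-H7 at 1.25 Å in the transition structure. For comparison, look at the new bond in the product, where you find O6-H7 at 0.98 Å at the end of the path.

Lengths are one view of the saddle point, and bond orders are another. One definition here: bond orders are Wiberg's, from GFN2-xTB. How far has each bond changed? The two breaking bonds show a bond order of 0.15 for O1-C2 in the transition state and a bond order of 0.54 for C7-H7. The forming bond has a bond order of 0.27 for O6-H7. And what about C4-O6, C4-O1 and C2-C7? There you find a bond order of 1.38 for C4-O6, a bond order of 1.50 for C4-O1 and a bond order of 1.38 for C2-C7.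

Now we can turn to the energy. One note first: gas-phase electronic energy is meant, counted from the starting minimum. The neural network potential OrbMol v2 produced both energies and geometries. The potential approximates ωB97M-V/def2-TZVPD. A small network taught on like steps at the potential's target DFT level adjusted the electronic energies and left the geometries unchanged. So, back to the opening question: how high is it? The calculation arrives at an activation barrier of 41.0 kcal/mol. And what about the two products? For them you have an energy change of 13.9 kcal/mol from start to end of the path, the products lying together as one complex. The barrier belongs to a single starting conformer. Zero-point energy is not part of the electronic energies, while a hydrogen moves in this step.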